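`COC[CH2:9][OH:5].CC(C)/[CH:8]=[N:3]/C`

In the alcohol, C9 carries the hydroxyl group O5-H5, the hydrogen H9 and a methoxymethyl arm. In the imine, C8 carries an isopropyl group and is double-bonded to N3, and N3 carries a methyl group. The step as drawn is `COC[CH2:9][OH:5].CC(C)/[CH:8]=[N:3]/C>>COC[CH:9]=[O:5].CC(C)[CH2:8][NH:3]C`. As drawn, from left to right, this step is an uncatalysed transfer of two hydrogens from an alcohol to an imine.

Which bonds change? The H9-C9 and O5-H5 bonds break, and the H9-C8 and H5-N3 bonds form. C9-O5 rises to a double bond, and C8-N3 drops to a single bond.

What would one expect from these structures? The forecaster reasoned that the imine would be a weak acceptor for a hydride arriving at C8. It thought the nitrogen lone pair and the alkyl group on nitrogen would push electron density toward that carbon, but it was mistaken about the lone pair, which lies orthogonal to the imine's π bond and cannot donate into it. The forecaster expected a slow step.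

And the energy balance? The forecaster reasoned that oxidising the alcohol to the aldehyde would cost energy. It expected the two hydrogens added across the imine to return somewhat more. The balance should be downhill, the forecaster concluded.

How high is the saddle point? What follows is electronic energy at ωB97M-V/def2-TZVP on geometries from B3LYP-D3(BJ)/def2-SVP in the gas phase, with each barrier counted from the separated molecules, wherever nothing else is named. The calculation finds a 29.7 kcal/mol barrier at ωB97M-V/def2-TZVP//B3LYP-D3(BJ)/def2-SVP in the gas phase, in electronic energy, above the separated molecules. The blind forecast of 38.0 kcal/mol for the barrier in electronic energy above the separated molecules at ωB97M-V/def2-TZVP//B3LYP-D3(BJ)/def2-SVP in the gas phase was 8.3 kcal/mol too high.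

Where else can the count begin? The two partners also form a complex, and the calculation holds a 36.5 kcal/mol barrier at ωB97M-V/def2-TZVP//B3LYP-D3(BJ)/def2-SVP in the gas phase, in electronic energy, above the complex of the two partners.

How far apart do the two zeros lie? Counted from the complex of the two partners the barrier in electronic energy at B3LYP-D3(BJ)/def2-SVP in the gas phase is 10.5 kcal/mol higher than counted from the separated molecules. The depth of the complex is no sharp number here: in a double-zeta basis close partners borrow each other's basis functions, and that lowers both the complex and the transition state by a few kcal/mol against the separated molecules.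

What do other levels make of the same geometries? The barrier in electronic energy above the separated molecules in the gas phase, always with the saddle point and the minima on both sides as optimised at B3LYP-D3(BJ)/def2-SVP, comes to 18.9 kcal/mol at B3LYP-D3(BJ)/def2-SVP, 24.5 kcal/mol at B3LYP-D3(BJ)/def2-TZVP, 26.8 kcal/mol at M06-2X/6-31G(d) and 29.7 kcal/mol at ωB97M-V/def2-TZVP. In electronic energy in the gas phase, the change from B3LYP-D3(BJ)/def2-SVP to B3LYP-D3(BJ)/def2-TZVP//B3LYP-D3(BJ)/def2-SVP raises the barrier, counted from the separated molecules, by 5.6 kcal/mol. Likewise, in electronic energy in the gas phase, the change from B3LYP-D3(BJ)/def2-SVP to M06-2X/6-31G(d)//B3LYP-D3(BJ)/def2-SVP raises the barrier, counted from the separated molecules, by 7.9 kcal/mol.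

Where does the step lead? The path ends in a 1.8 kcal/mol reaction energy at ωB97M-V/def2-TZVP//B3LYP-D3(BJ)/def2-SVP in the gas phase, in electronic energy, between the minima at the two ends of the path. Beside it stands a 1.8 kcal/mol reaction energy at B3LYP-D3(BJ)/def2-SVP in the gas phase, in electronic energy, between the minima at the two ends of the path. The two sides also show a 0.7 kcal/mol reaction energy at ωB97M-V/def2-TZVP//B3LYP-D3(BJ)/def2-SVP in the gas phase, in electronic energy, between the separate, relaxed molecules of the two sides. The blind forecast of -4.0 kcal/mol for the reaction energy in electronic energy between the separate, relaxed molecules of the two sides at ωB97M-V/def2-TZVP//B3LYP-D3(BJ)/def2-SVP in the gas phase was 4.7 kcal/mol too low.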